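Student: How high is the barrier in this step, how long are the two changing bonds at the transition state, and how close did a forecast from the structures alone come?

Tutor: Begin with what the forecaster could see: the reaction as drawn, `Brc1cccc(c1)N(C(CC)=O)[C@H]1[C@@H](CCC1)[N:6](C)C.Fc1ccc(cc1)[CH2:2][Br:7]>>Brc1cccc(N([C@@H]2CCC[C@H]2[N+:6](C)([CH2:2]c2ccc(F)cc2)C)C(CC)=O)c1.[Br-:7]`, the two bonds that change, the level, the medium and the question. It could see no number from the calculation.

The change drawn is a displacement of halide from an alkyl halide by a tertiary amine.

Read the drawing with care. In the substrate, `[N:6](C)([C@@H]1CCC[C@H]1N(c1cccc(c1)Br)C(CC)=O)C`, N6 carries two methyl groups and a ring carbon. In the fluorobenzyl bromide, `c1(ccc([CH2:2][Br:7])cc1)F`, C2 carries Br7 and the fluorinated ring. N6-C2 forms and C2-Br7 breaks. The product side shows a positive charge on N6 and a bromide anion.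

The forecaster reasoned that N6 would attack C2 from the back side and expel bromide. Two neutral partners would become a cation and an anion, and the forecaster reasoned that this separation of charge should weigh on the barrier. The forecaster expected the benzylic position to lower the barrier because the ring would spread the electron demand at C2. The forecaster thought the large group on the neighbouring ring carbon would impede the nitrogen, which should raise the barrier slightly and lengthen N6-C2 at the saddle. It reasoned that the amide oxygen and the bromoaryl ring might offset part of that cost. It pictured C2-Br7 well stretched and N6-C2 fairly advanced at the transition state. It guessed one value for the barrier and one for each of the two bonds.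

Now turn to the calculation. Both geometries and energies were produced by a neural network potential, OrbMol v2. In what comes next, gas-phase electronic energy is meant, counted from the two partners' complex, save where noted.

For the height of the step, the calculation yields a 25.7 kcal/mol barrier. The blind forecast of 19.0 kcal/mol for the barrier was 6.7 kcal/mol too low. A single initial conformer lies behind the barrier.

Next come the bonds, and here charges and Wiberg bond orders stem from GFN2-xTB. The three reacting atoms stand with N6-C2-Br7 at 157° at the saddle. The substrate has given up charge at the transition state, and the fluorobenzyl bromide has taken up charge at the saddle point.

Take the new bond, N6-C2. The saddle point carries a bond order of 0.30 for N6-C2 at the saddle point. For its length, the calculation sets an N6-C2 distance of 1.53 Å at the product end next to an N6-C2 distance of 2.07 Å at the transition state. The guess of 2.10 Å for N6-C2 lay 0.03 Å too long.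

Then take the other bond, C2-Br7. The saddle point shows a bond order of 0.48 for C2-Br7. The computed geometries set a C2-Br7 distance of 1.96 Å at the path's reactant end next to a C2-Br7 distance of 2.54 Å at the saddle point. The guess of 2.55 Å for C2-Br7 ended up 0.01 Å too long. The potential was trained to match ωB97M-V with def2-TZVPD.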